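How high is the barrier of the step below, and how far does that number differ from level to level on a fixed set of optimised structures?

In `FC(F)(F)[C:6](=[O:8])[CH-:1][N+:2]#[C:9]c1cccnc1>>FC(F)(F)[c:6]1[o:8][c:9](-c2cccnc2)[n:2][cH:1]1`, the bond that has to be made is C9-O8, and no bond is drawn as breaking. C6-O8 drops to a single bond, and C1-C6 rises to a double bond. C9-N2, drawn as a triple bond in the reactant, is a ring bond in the product. The open chain runs O8, C6, C1, N2, C9, from the carbonyl oxygen to the carbon that bears the pyridine ring, and its two ends join, so a ring closes. That ring, as drawn in the product, has five atoms, with the trifluoromethyl group on C6.

As drawn, from left to right, this step is a ring closure of a C-acyl nitrile ylide to an oxazole.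

The saddle point and the minima on both sides were optimised at B3LYP-D3(BJ)/def2-SVP, and every other level is a single point on those geometries. What is the barrier at the level of the geometry? What does each single point give for this same saddle point? And how far does each of those values stand from the first?

What follows is electronic energy at B3LYP-D3(BJ)/def2-SVP in the gas phase, with each barrier counted from the reactant at its lowest located minimum, wherever nothing else is named. The calculation starts from a 1.0 kcal/mol barrier at B3LYP-D3(BJ)/def2-SVP in the gas phase, in electronic energy, above the reactant at its lowest located minimum. A second functional on the same basis set brings a 1.1 kcal/mol barrier at PBE0-D3(BJ)/def2-SVP//B3LYP-D3(BJ)/def2-SVP in the gas phase, in electronic energy, above the reactant at its lowest located minimum. A third functional on that basis set comes to a 1.2 kcal/mol barrier at ωB97X-D/def2-SVP//B3LYP-D3(BJ)/def2-SVP in the gas phase, in electronic energy, above the reactant at its lowest located minimum. Keeping this third functional and turning to a second basis set yields a 1.2 kcal/mol barrier at ωB97X-D/6-311+G(d,p)//B3LYP-D3(BJ)/def2-SVP in the gas phase, in electronic energy, above the reactant at its lowest located minimum. The remaining single point, with a fourth functional and a third basis set, arrives at a 0.5 kcal/mol barrier at ωB97M-V/def2-TZVP//B3LYP-D3(BJ)/def2-SVP in the gas phase, in electronic energy, above the reactant at its lowest located minimum.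

Now the reaction energies, in the same sequence of levels. The closure of the ring has a reaction energy of -39.2 kcal/mol at B3LYP-D3(BJ)/def2-SVP in the gas phase, in electronic energy, between the reactant and the product, each at its lowest located minimum. The second functional brings a reaction energy of -45.1 kcal/mol at PBE0-D3(BJ)/def2-SVP//B3LYP-D3(BJ)/def2-SVP in the gas phase, in electronic energy, between the reactant and the product, each at its lowest located minimum. With the third functional the step shows a reaction energy of -46.9 kcal/mol at ωB97X-D/def2-SVP//B3LYP-D3(BJ)/def2-SVP in the gas phase, in electronic energy, between the reactant and the product, each at its lowest located minimum. Its partner on the second basis set yields a reaction energy of -44.4 kcal/mol at ωB97X-D/6-311+G(d,p)//B3LYP-D3(BJ)/def2-SVP in the gas phase, in electronic energy, between the reactant and the product, each at its lowest located minimum. The fourth functional closes the series with a reaction energy of -47.8 kcal/mol at ωB97M-V/def2-TZVP//B3LYP-D3(BJ)/def2-SVP in the gas phase, in electronic energy, between the reactant and the product, each at its lowest located minimum.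

How far, then, does each single point stand from the level of the geometry? For the second functional, going from B3LYP-D3(BJ)/def2-SVP to PBE0-D3(BJ)/def2-SVP//B3LYP-D3(BJ)/def2-SVP, in electronic energy in the gas phase, moves the barrier, counted from the reactant at its lowest located minimum, by 0.1 kcal/mol: the two values count as about the same. For the third functional on the original basis set, going from B3LYP-D3(BJ)/def2-SVP to ωB97X-D/def2-SVP//B3LYP-D3(BJ)/def2-SVP, in electronic energy in the gas phase, moves the barrier, counted from the reactant at its lowest located minimum, by 0.2 kcal/mol: the two values count as about the same. On its second basis set, going from B3LYP-D3(BJ)/def2-SVP to ωB97X-D/6-311+G(d,p)//B3LYP-D3(BJ)/def2-SVP, in electronic energy in the gas phase, moves the barrier, counted from the reactant at its lowest located minimum, by 0.2 kcal/mol: the two values count as about the same. Finally, for the fourth functional, going from B3LYP-D3(BJ)/def2-SVP to ωB97M-V/def2-TZVP//B3LYP-D3(BJ)/def2-SVP, in electronic energy in the gas phase, moves the barrier, counted from the reactant at its lowest located minimum, by 0.5 kcal/mol: the two values count as about the same.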